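`[c:5]1(C)[c:4](-[c:7]2[cH:8]c(cc3[c:2]2O[C@@H](CC3)C(Nc2cnc(C3(CCOCC3)OC)cc2)=O)F)[c:6](nn1C)[CH3:3]`

A: Start with the bond C4-C7, the one that turns in compound P, `[c:5]1(C)[c:4](-[c:7]2[cH:8]c(cc3[c:2]2O[C@@H](CC3)C(Nc2cnc(C3(CCOCC3)OC)cc2)=O)F)[c:6](nn1C)[CH3:3]`. It joins a pyrazole ring, through C4, to a benzene ring, through C7.

B: Coordinates and energies were obtained with the neural network potential OrbMol v2.

A: In that pyrazole, the nitrogen beside C5 carries a methyl group. The benzene ring has a fluorine on the carbon beside C8 and an oxygen on C2. The carbon attached to that oxygen holds an amide, and the amide nitrogen leads out to a pyridine ring. That pyridine ring carries a tetrahydropyran, with a methoxy group on the same carbon of the tetrahydropyran. Next to the axis of compound P, C6 bears a methyl group, C5 bears a methyl group, C2 belongs to a fused ring and C8 bears a hydrogen. Going through the plane brings C6 of compound P past C8 and C5 past C2.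

B: In compound Q, `c1nc2cc[cH:11][c:13]([n:14]2c1)-[c:12]1[c:16](cc(Oc2nccc3c2cco3)c[c:10]1C)[CH3:15]`, the turning bond is C12-C13. C12 belongs to a benzene ring, and across that ring from C12 an ether oxygen leads to a furopyridine. C13 belongs to the six-atom ring of an imidazopyridine, and N14 is shared by both of its rings. Next to the axis of compound Q, C16 bears a methyl group, C10 bears a methyl group, N14 belongs to a fused ring and C11 bears a hydrogen. In the flat form of compound Q C16 lines up with C11, and C10 with N14.

A: Compound R, `c1(C)noc(c1-c1[cH:20][c:19]([c:21]2c(c1)[nH]c(n2)C1CC1)-[c:23]1[c:18]([CH3:24])no[c:17]1C)C`, turns about C23-C19. C23 sits in an isoxazole, with C17 attached to the ring oxygen and C18 attached to the ring nitrogen. C19 sits in the benzene ring of a benzimidazole. That ring bears a second isoxazole on the carbon beside C20, and the imidazole part bears a cyclopropyl ring. Next to the axis of compound R, C21 belongs to a fused ring, C20 bears a hydrogen, C18 bears a methyl group and C17 bears a methyl group. In the flat form of compound R C18 lines up with C20, and C17 with C21.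

B: In each the step is a biaryl-type turn through the plane.

A: How do the barriers rank?

B: Take the geometry along each path before the energies. The twist about C4-C7 of compound P is about 55° in the first minimum, 4° at the transition state and about 65° in the second minimum. The angle between the two ring planes of compound Q is about 90° in the first minimum, 15° at the saddle and about 85° in the second minimum. At the transition state the twist of one ring against the other of compound R comes to 0°; it is about 45° in the first minimum and about 45° in the second minimum.

A: Now the hydrogens that meet on the way through. Where C6 of compound P passes C8, H3···H8 closes to 1.98 Å at the saddle point. Where C16 of compound Q passes C11, H15···H11 closes to 1.98 Å at the transition state. Where C18 of compound R passes C20, the nearest approach is H24···H20 at 2.05 Å.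

B: The potential aims to copy ωB97M-V/def2-TZVPD.

A: Then give the energies.

B: Counting starts at the starting form, in gas-phase electronic energy. The turn about C4-C7 meets a 12.5 kcal/mol barrier for compound P. The turn about C12-C13 takes a 39.0 kcal/mol barrier for compound Q. The turn about C23-C19 passes a saddle point 6.1 kcal/mol above the start for compound R. One starting conformer of each molecule was followed.

A: Now the end points. The end of compound P lies 3.8 kcal/mol above the start.

B: A single way over the top was located for each molecule, and others may exist.

A: The end minus the start of compound Q is 0.3 kcal/mol, too little to call one the lower.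

B: Ranked by rising barrier: compound R, compound P, compound Q.

A: The end of compound R lies at 0.2 kcal/mol against the start, which counts as level.

B: The molecules differ in more than the groups beside the axis.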